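What did the forecaster have in front of it? The two drawn reactants, the drawn product, the bonds that change, the method and the medium. What did it lack? Every number. I keep that split in mind and walk the same road.

I begin with the structures. The reaction is `Cl[C:9]#[N+:2][O-:3].COC(=O)[C:8](Br)=[CH2:1]>>COC(=O)[C@:8]1(Br)[O:3][N:2]=[C:9](Cl)[CH2:1]1`. To fix the names: partner A is `[O-:3][N+:2]#[C:9]Cl`, which bears N2, O3 and C9, and partner B is `[CH2:1]=[C:8](Br)C(=O)OC`, which bears C1 and C8. In partner A a chlorine sits on C9, and the chain runs on through N2 to O3, with a formal plus on N2 and a formal minus on O3. In partner B the atom C1 is a methylene end. C8 carries the bromine and the ester group. C9-C1 forms. O3-C8 forms. The product is a ring of five atoms, drawn as `COC(=O)[C@@]1(Br)CC(Cl)=NO1`.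

Now the forecaster's road. The forecaster pictured both new bonds forming in one act, with the ring closing as they form. It reasoned that the carbon end of partner A would go to the unsubstituted C1. It thought the oxygen end would have to reach C8 past the bromine and the ester group. The forecaster judged the carbon-carbon interaction to be the stronger orbital interaction, so it expected the carbon-carbon contact to be the shorter of the two at the saddle point. On the energy, the forecaster assumed that the ester group would keep its conjugation with the alkene and pull down the acceptor orbital. It thought the chlorine would make partner A electrophilic, so that both partners would be poor in electrons and would gain only so much from each other. The forecaster argued that additions of this type should be easy all the same, and it expected a fairly low barrier. It reasoned that a ring closure releasing much energy should reach its saddle point with both new bonds still long.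

Now the calculation. I take geometry before energy. The reacting atoms form a ring of five atoms at the saddle point, with the ester carbonyl group s-cis to the C1-C8 double bond. The optimised saddle point has C9-C1 measuring 2.20 Å at the transition state. For this carbon-carbon contact, the forecast of 2.15 Å for C9-C1 is 0.05 Å shorter than the calculated value and counts as a hit. The oxygen end comes next, and there I find O3-C8 measuring 2.54 Å. The forecast of 2.40 Å for O3-C8 is 0.14 Å shorter than the calculated value and counts as a hit. For scale I note the ends of both bonds, C9-C1 measuring 1.50 Å at the product end of the path and O3-C8 measuring 1.40 Å.

How far have the bonds come in electronic terms? A convention is needed here: bond orders are Wiberg bond orders in the IAO basis and charges are IAO charges, at B3LYP-D3(BJ)/def2-SVP. With that settled, C9-C1 has covered 28% of the way to its product bond order at the transition state, and O3-C8 has covered 14% of the way to its product bond order. One figure covers both: on average the two forming bonds stand at 21% of their change in bond order. Where the saddle point lies on the path is then the question, and the blind forecast that the transition state would be early holds: this is an early transition state.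

What does it cost to get there? Another convention: unless something else is named, an energy here is an electronic energy at ωB97M-V/def2-TZVP on geometries from B3LYP-D3(BJ)/def2-SVP in the gas phase, and a barrier is counted from the separated molecules. I split the climb at the level of the geometry. Bending the chain of partner A takes 11.0 kcal/mol of electronic energy to distort partner A into its transition-state shape at B3LYP-D3(BJ)/def2-SVP in the gas phase. The alkene needs 2.7 kcal/mol of electronic energy to distort partner B into its transition-state shape at B3LYP-D3(BJ)/def2-SVP in the gas phase. Against both stands an electronic interaction energy of -12.0 kcal/mol between the two distorted partners at the transition state at B3LYP-D3(BJ)/def2-SVP in the gas phase. The bookkeeping closes: the 11.0 kcal/mol of electronic energy to distort partner A, the 2.7 kcal/mol of electronic energy to distort partner B and the electronic interaction energy of -12.0 kcal/mol between them add up to the barrier of 1.7 kcal/mol in electronic energy above the separated molecules at B3LYP-D3(BJ)/def2-SVP in the gas phase. The far side of the path is given by a -60.3 kcal/mol reaction energy in electronic energy between the separate, relaxed molecules of the two sides at ωB97M-V/def2-TZVP//B3LYP-D3(BJ)/def2-SVP in the gas phase. Then the height I was after, which the calculation gives as a barrier in electronic energy above the separated molecules at ωB97M-V/def2-TZVP//B3LYP-D3(BJ)/def2-SVP in the gas phase that comes to 7.1 kcal/mol. Set against that number, the blind forecast of 12.5 kcal/mol for the barrier in electronic energy above the separated molecules at ωB97M-V/def2-TZVP//B3LYP-D3(BJ)/def2-SVP in the gas phase lies 5.4 kcal/mol over the calculated value.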